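`C/[N:9]=[N+:7](\C)[N-:2]c1ccccc1Cl.Cl[C:3]#[CH:4]>>C[N:9]1[N:7](C)[N:2](c2ccccc2Cl)[CH:4]=[C:3]1Cl`

`C/[N:9]=[N+:7](\C)[N-:2]C(=O)C(F)(F)F.Cl[C:3]#[CH:4]>>C[N:9]1[N:7](C)[N:2](C(=O)C(F)(F)F)[CH:4]=[C:3]1Cl`

Read from left to right, both reactions drawn here are of one class: each is a 1,3-dipolar cycloaddition of an azimine to an alkyne.

Both reactions use the same alkyne and the same chain of three nitrogens. The alkyne carries a chlorine on C3 and a hydrogen on C4. The chain runs N9, N7, N2, with a methyl group on N9 and another on N7. As drawn, N9 is double-bonded to N7, N7 has the formal positive charge and N2 the formal negative charge.

In the 2-chlorophenyl member and the trifluoroacetyl member alike, two bonds form: N9-C3 and N2-C4. The two ends of the chain join the two alkyne carbons, so a five-membered ring closes, made of three nitrogens and two carbons. No bond breaks. N9-N7 drops to a single bond, and C3-C4 goes from a triple bond to a double bond.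

The one change is the group on N2, and N2 is an atom that gains a bond in the reaction. In the 2-chlorophenyl member, N2 carries a benzene ring, with a chlorine on the ring carbon beside the one bonded to N2. In the trifluoroacetyl member, N2 carries a carbonyl carbon, and that carbon carries a trifluoromethyl group.

Each product is an uncharged ring with a carbon-carbon double bond, chlorine on C3, hydrogen on C4, and the member's own group on N2.

Two barriers that lie 1.0 kcal/mol or less apart count as too close to call; all barriers here are electronic energies from one level, B3LYP-D3(BJ)/def2-SVP; both media use one set of geometries, optimised in the gas phase; both members' barriers are counted from the separated molecules.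

In the gas phase, the 2-chlorophenyl member has a barrier of 17.9 kcal/mol and the trifluoroacetyl member one of 6.3 kcal/mol, a gap of 11.6 kcal/mol with the trifluoroacetyl member as the lower.

The 2-chlorophenyl member's barrier stands at 18.2 kcal/mol and the trifluoroacetyl member's at 9.3 kcal/mol in a conductor-like polarizable continuum model of toluene: the trifluoroacetyl member has the lower barrier, by 8.9 kcal/mol.

From the gas phase to the conductor-like model of toluene the 2-chlorophenyl member's barrier moves by +0.3 kcal/mol and the trifluoroacetyl member's by +3.0 kcal/mol; the gap between the two, counted as the trifluoroacetyl member's barrier less the 2-chlorophenyl member's, changes from -11.6 kcal/mol to -8.9 kcal/mol, by 2.7 kcal/mol.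

Over 532 counted pairs, made of 359 reactions of this class, a gap moves by 0.6 kcal/mol in the median where a barrier moves by 2.0 kcal/mol (sizes alone), and by 1.2 kcal/mol or less in eight pairs of ten; among the 355 pairs with a called gap in the gas phase the order is the same in the conductor-like model of toluene for 325, the other way round for 2 and too close to call for 28; this pair is one of those counted.

When a further pair of the class is taken up, carry the gap over from the gas phase to the conductor-like model of toluene unchanged and allow 1.2 kcal/mol, which covers eight cases of ten; the barriers themselves move at least twice as far: 2.0 kcal/mol in the median against 0.6 kcal/mol; what is counted is what the change of medium does to a pair's gap, not the error of the continuum model.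

This pair's own move of the gap, 2.7 kcal/mol, lies beyond the 1.2 kcal/mol that covers eight cases of ten; the pair's order holds: the trifluoroacetyl member has the lower barrier in the gas phase and in the conductor-like model of toluene.

How often such an estimate holds was counted on some computed cases of the class; for further cases it may hold less often.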